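`O[c:10]1[cH:4]cc[nH:1]1>>O[C@@H:10]1[C-:4]=C[CH+][NH:1]1` is the first reaction; `C=[C:8](N)[C:11]([OH:2])=[C:9](C)C>>[H]/[O+:2]=[C-:11]/[C:9](C)(C)[C:8](=C)N` is the second reaction. Do the barriers of these two, a hydrogen shift between neighbouring ring carbons of a hydroxypyrrole and a shift of an aminovinyl group between neighbouring carbons of an open-chain dienol, lie close to each other in electronic energy and in free energy alike?

Start with what the drawing of the first reaction shows. The reactant `O[c:10]1[cH:4]cc[nH:1]1` is a ring of five atoms, four carbons and one nitrogen, and it bears one hydroxyl group. The hydroxyl group sits on C10. C10 has two neighbours in the ring: the nitrogen N1, which carries a hydrogen of its own, and the carbon C4, which carries H4. Two other ring carbons, each with one hydrogen, lead from C4 round to N1. Count the bonds to hydrogen while the drawing is at hand: one on oxygen, one on N1, three on carbon, five in all. C4-H4 breaks and C10-H4 forms: H4 moves from one ring carbon to the neighbouring one. In the product `O[C@@H:10]1[C-:4]=C[CH+][NH:1]1` C10 has four single bonds, to its hydroxyl oxygen, to the former H4, to C4 and to N1, and it is drawn with a stereo mark. C4 has no hydrogen left and is drawn with a negative charge and a double bond to the next carbon. The carbon beyond, the one next to N1, is drawn with a positive charge. The ring is still closed, N1 still has its hydrogen, and no atom has left the molecule. New at the end are a saturated carbon inside the ring and a pair of opposite formal charges, neither of which the reactant shows. At the saddle point three of the four named atoms form a ring, and a bond that changes lies outside it.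

Now the second reaction. The reactant `C=[C:8](N)[C:11]([OH:2])=[C:9](C)C` is an open chain with two carbon-carbon double bonds side by side. C8 bears an amino group and a terminal methylene group, to which it is doubly bonded, and it is singly bonded to C11. C11 bears the hydroxyl group, whose oxygen is O2, and is doubly bonded to C9. C9 carries two methyl groups. Count the bonds to hydrogen here as well: two on the methylene carbon, two on nitrogen, one on O2, six on the two methyl groups, eleven in all. C11-C8 breaks and C8-C9 forms: the carbon C8, with its amino group and its methylene group still attached, moves from C11 to C9. C11-C9 drops to a single bond, and C11-O2 rises to a double bond. In the product `[H]/[O+:2]=[C-:11]/[C:9](C)(C)[C:8](=C)N` C9 has four carbon neighbours, the two methyl groups, C8 and C11. C11 keeps two neighbours, C9 and O2, and is drawn with a negative charge; O2 keeps its hydrogen and is drawn with a positive charge. Every one of the eleven bonds to hydrogen is there at the end, joined to the same atom. Here too three of the four named atoms form a ring at the saddle point, with a changing bond outside it.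

Read side by side, the drawings have several things in common. In each, a group moves from one carbon to the carbon next to it. In each, a hydroxyl group sits on one of these two carbons, a nitrogen is bonded to one of the labelled carbons, and the product is drawn with one positive and one negative charge where the reactant had none. They also part in several ways. One reactant is a ring and the other a chain; the charges fall on two carbons in the ring product, on carbon and oxygen in the chain product; the hydroxyl-bearing carbon receives the moving group in the ring and gives it up in the chain; and what moves is a single hydrogen atom in one case, a carbon with its substituents in the other. On what moves and on the count of molecules, in the first reaction a hydrogen is among the atoms whose bonds form or break, in the second reaction none is; both start from one molecule and end as one.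

All barriers here stand at ωB97M-V/def2-TZVP on geometries from B3LYP-D3(BJ)/def2-SVP in the gas phase; each barrier is counted from the minimum at the reactant end of the path. Temperature 298.15 K; zero-point and thermal terms from a frequency calculation at B3LYP-D3(BJ)/def2-SVP. From electronic energy to free energy, the first reaction's barrier in kcal/mol reads 71.2 (electronic energy), 68.5 (zero-point energy added), 68.3 (enthalpy), 68.7 (free energy, harmonic, 1 atm), 68.7 (free energy, low modes after Grimme, 1 M). The barrier of the second reaction, kind by kind, in kcal/mol: 70.7 (electronic energy), 68.7 (with zero-point energy), 68.4 (enthalpy), 69.4 (free energy, harmonic, 1 atm), 69.3 (free energy, low modes after Grimme, 1 M). From 1 atm to 1 M neither free-energy barrier moves: in each reaction one species becomes one saddle point. What is left of the last step once the standard state is set aside, about 0.0 in the first reaction and about -0.2 kcal/mol in the second, is the low modes' treatment after Grimme.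

For the hydrogen shift in the ring and the carbon shift in the chain, in electronic energy and in free energy (low modes after Grimme, 1 M) alike the two barriers lie within 1.0 kcal/mol of each other. With H4 on the move in the ring and all hydrogens keeping their partners in the chain, zero-point energy shifts the first reaction's barrier by -2.7 and the second reaction's by -2.0 kcal/mol; 0.7 kcal/mol lies between the two steps, and the lower one is the first reaction's. Five bonds to hydrogen were counted off the ring and eleven off the chain, and above 2,500 cm-1 the first reaction has five modes in the reactant and four at the saddle point, the second eleven and eleven; in both the first count equals the number of bonds to hydrogen atoms. C4-H4 breaks in the ring, and here the calculation reports that the modes above 2,500 cm-1 move the first reaction's barrier by -4.9 and the second's by +0.6 kcal/mol: the first reaction's part is the lower by 5.5 kcal/mol; all other modes together move the first's by +2.2 and the second's by -2.6 kcal/mol. As in 79 of 100 pairs of this kind, the reaction with a hydrogen among the atoms whose bonds form or break has the lower zero-point step. The modes above 2,500 cm-1 are the stretches of the bonds to hydrogen; in the first reaction the hydrogen whose bond breaks has no such stretch at the saddle point, and that stretch's zero-point energy comes off the barrier. The shift of H4 from C4 to C10 has company: among the 830 reactions from one molecule, where a hydrogen goes from carbon to carbon, the zero-point step has a median of -3.7 and its first and last tenth at -5.2 and -2.7 kcal/mol: the first reaction's, -2.7 kcal/mol, lies just at the last of these two tenths. Company exists also for the move of C8 from C11 to C9: the second reaction's zero-point step, -2.0 kcal/mol, lies between the first and the last tenth of the 665 reactions from one molecule with no hydrogen among the atoms whose bonds form or break, whose changing bonds close a ring of three: median -1.8, first and last tenth -2.6 and -1.0 kcal/mol.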